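I start with what is drawn. The carbamoyl member is `FC(F)(F)/[CH:9]=[CH:1]/[CH:8]=[CH2:7].NC(=O)[CH:5]=[CH2:6]>>NC(=O)[C@H:5]1[CH2:7][CH:8]=[CH:1][C@H:9](C(F)(F)F)[CH2:6]1`: the diene `C=C/C=C/C(F)(F)F` meets `C=CC(N)=O`. The formyl member is `FC(F)(F)/[CH:9]=[CH:1]/[CH:8]=[CH2:7].O=C[CH:5]=[CH2:6]>>O=C[C@@H:5]1[CH2:7][CH:8]=[CH:1][C@@H:9](C(F)(F)F)[CH2:6]1`: the same diene meets `[CH2:6]=[CH:5]C=O`. The trifluoromethyl group sits on C9, at one end of the diene. C7 is the methylene end at the other. On the second partner, C6 is the methylene end and C5 carries the group that varies. That group is the one change, and it sits directly on C5, an atom that gains a bond. Its carbonyl carbon bears a nitrogen in the carbamoyl member and a hydrogen in the formyl member. Two bonds form, C7-C5 and C9-C6, and the product ring has six atoms. C5-C6 drops to a single bond. C7-C8 and C1-C9 drop to single bonds, and C8-C1 rises to a double bond.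

What would one expect from that? The forecaster reasoned that the amide nitrogen would give its lone pair to the carbonyl. That should blunt the group's pull on C5 and C6. The forecaster assumed that the formyl group would have no such donor and would withdraw more strongly. The forecaster concluded that the formyl member would have the lower barrier. It also guessed the size of the gap between the two.

Energies are given in electronic energy at ωB97M-V/def2-TZVP//B3LYP-D3(BJ)/def2-SVP in the gas phase, unless something else is named, and a barrier is counted from the separated molecules. Each member's transition state is the exo one; the endo paths are not compared here. Now the order of the two members: the blind forecast that the formyl member would have the lower barrier does not hold: the barrier in electronic energy above the separated molecules at ωB97M-V/def2-TZVP//B3LYP-D3(BJ)/def2-SVP in the gas phase for the formyl member, 18.1 kcal/mol, is higher than that for the carbamoyl member, 16.8 kcal/mol. The blind forecast of 2.5 kcal/mol for the gap by which the formyl member would lie below the other, both barriers taken in electronic energy above the separated molecules at ωB97M-V/def2-TZVP//B3LYP-D3(BJ)/def2-SVP in the gas phase, came out 3.8 kcal/mol too large. In the calculation, the barrier in electronic energy above the separated molecules at ωB97M-V/def2-TZVP//B3LYP-D3(BJ)/def2-SVP in the gas phase of the carbamoyl member lies 1.3 kcal/mol below that of the formyl member.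

Now the transition states, one bond at a time. Charges are IAO charges and bond orders are Wiberg bond orders in the IAO basis, at B3LYP-D3(BJ)/def2-SVP. The bond to ask about is C7-C5, on the carbon that carries the group. Then comes C9-C6, at the trifluoromethyl end. I also want the charges on C7, C9, C5 and C6. The two members are about the same in the share of its change in bond order that C7-C5 has made, the share of its change in bond order that C9-C6 has made, the charge on C7, the charge on C9, the charge on C5 and the charge on C6, all at the transition state. Within the formyl member I set the two forming bonds against each other. At the transition state of the formyl member, C9-C6 is further along than C7-C5. Then the position along the path: the transition state is early in both members. Where does the step end? The reaction energy in electronic energy between the separate, relaxed molecules of the two sides at ωB97M-V/def2-TZVP//B3LYP-D3(BJ)/def2-SVP in the gas phase for the formyl member, -47.4 kcal/mol, is higher than that for the carbamoyl member, -49.1 kcal/mol. Last comes the other pair of barriers: the barrier in electronic energy above the separated molecules at B3LYP-D3(BJ)/def2-SVP in the gas phase for the formyl member, 10.5 kcal/mol, and that for the carbamoyl member, 9.9 kcal/mol, are about the same.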